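Take the bonds in `CCOC(=O)[C:9]1=[CH:5][C:2](=O)[C@@H:7]1[Si](C)(C)C>>CCOC(=O)/[C:9]([CH:5]=[C:2]=O)=[CH:7]\[Si](C)(C)C`: C2-C7 has to break, and as drawn no new bond forms. What else changes? C2-C5 rises to a double bond, C9-C7 rises to a double bond, and C5-C9 drops to a single bond. The reactant is drawn with a four-membered ring, and the product has none. The ester group stands on C9 and the trimethylsilyl group on C7, and both stay on those carbons in the product. As drawn, from left to right, this step is an electrocyclic ring opening of a cyclobutenone to a vinylketene.

So what do you want to know about this step? How high is its barrier? And when somebody quotes the barrier, which number do they mean: which kind of energy, and counted from which point?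

Let us fix the convention. For everything that comes, the level is ωB97M-V/def2-TZVP//B3LYP-D3(BJ)/def2-SVP in the gas phase and the energies are given in electronic energy, unless something else is named; a barrier is counted from the reactant at its lowest located minimum. The ring opening then faces a barrier of 27.5 kcal/mol in electronic energy above the reactant at its lowest located minimum at ωB97M-V/def2-TZVP//B3LYP-D3(BJ)/def2-SVP in the gas phase. That is your starting number. Now walk through the other kinds of energy, one at a time.

Zero-point energy is the vibrational energy that a molecule holds even in its lowest vibrational state. What does it do to the count? The calculation arrives at a barrier of 25.9 kcal/mol in electronic energy with zero-point energy above the reactant at its lowest located minimum at ωB97M-V/def2-TZVP//B3LYP-D3(BJ)/def2-SVP in the gas phase. Next comes enthalpy, where you find a barrier of 25.9 kcal/mol in enthalpy above the reactant at its lowest located minimum at ωB97M-V/def2-TZVP//B3LYP-D3(BJ)/def2-SVP in the gas phase.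

What about free energy? Here the saddle point stands at a barrier of 26.0 kcal/mol in free energy (harmonic, 1 atm) above the reactant at its lowest located minimum at ωB97M-V/def2-TZVP//B3LYP-D3(BJ)/def2-SVP in the gas phase. Seen as a shift, going from electronic energy to free energy (harmonic, 1 atm) at B3LYP-D3(BJ)/def2-SVP in the gas phase lowers the barrier, counted from the reactant at its lowest located minimum, by 1.5 kcal/mol. Treat the low modes after Grimme and you meet a barrier of 25.9 kcal/mol in free energy (low modes after Grimme, 1 atm) above the reactant at its lowest located minimum at ωB97M-V/def2-TZVP//B3LYP-D3(BJ)/def2-SVP in the gas phase.

Now the standard state. With the harmonic treatment you have a barrier of 26.0 kcal/mol in free energy (harmonic, 1 M) above the reactant at its lowest located minimum at ωB97M-V/def2-TZVP//B3LYP-D3(BJ)/def2-SVP in the gas phase. With the low modes after Grimme you have a barrier of 25.9 kcal/mol in free energy (low modes after Grimme, 1 M) above the reactant at its lowest located minimum at ωB97M-V/def2-TZVP//B3LYP-D3(BJ)/def2-SVP in the gas phase.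

Where does the count start? Look closely at the wording of the next barrier. The calculation also holds a barrier of 27.5 kcal/mol in electronic energy above the minimum at the reactant end of the path at ωB97M-V/def2-TZVP//B3LYP-D3(BJ)/def2-SVP in the gas phase.

Where does the step lead? The path ends at the ring-opened product. The opening has a -2.2 kcal/mol reaction energy in electronic energy between the minima at the two ends of the path at ωB97M-V/def2-TZVP//B3LYP-D3(BJ)/def2-SVP in the gas phase. The same opening shows a -4.5 kcal/mol reaction energy in electronic energy between the minima at the two ends of the path at B3LYP-D3(BJ)/def2-SVP in the gas phase.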